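`CCCc1cc[n:3][c:5]([N:6]=[N+:2]=[N-:1])c1`

Which bonds change in this step, and what sits at the atoms that take part? C5, a ring carbon of a pyridine, carries the azide group through N6, and its ring neighbour N3 is the pyridine nitrogen; a propyl group stands on the ring carbon para to N3. The reaction as drawn is `CCCc1cc[n:3][c:5]([N:6]=[N+:2]=[N-:1])c1>>CCCc1cc[n:3]2[c:5](c1)[n:6][n:2][n:1]2`. The step drawn here, read from left to right, is an azide-tetrazole ring closure.

On the left stands one neutral molecule, a pyridine with two substituents. Its azide chain runs N6, N2, N1, with double bonds drawn on both sides of N2, a formal positive charge on N2 and a formal negative charge on N1. N1 ends the chain and is bonded to N2 alone. N3 has two ring bonds, one to C5 and one to a ring carbon that bears a hydrogen. On the right stands one neutral molecule with no formal charges and two fused rings: a six-membered ring and a five-membered ring of four nitrogens and one carbon. N3 and C5 belong to both rings, and the five-membered ring runs N3, C5, N6, N2, N1. The new bond is N3-N1, which closes this ring, and no bond is lost between any pair of atoms. With its bonds drawn localised, the product has C5-N6 as a double bond, where the reactant has a single bond.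

All energies are electronic energies in the gas phase; one set of geometries, optimised at B3LYP-D3(BJ)/def2-SVP, serves both levels; each reaction energy is taken between the reactant and the product, each at its lowest located minimum. From B3LYP-D3(BJ)/def2-SVP to ωB97M-V/def2-TZVP this step's reaction energy goes from 1.0 kcal/mol to -4.7 kcal/mol: the reaction energy shifts by -5.7 kcal/mol; the two levels give the reaction energy opposite signs. Over 401 counted steps of this class, the median shift is -5.7 kcal/mol, with eight of ten between -6.2 kcal/mol and -5.1 kcal/mol; this step, one of those counted, lies inside that span. For a further step in this class, the reaction energy at ωB97M-V/def2-TZVP is estimated as the one at B3LYP-D3(BJ)/def2-SVP less 5.7 kcal/mol, give or take 0.6 kcal/mol (how far the span above reaches from its median); the margin tells how well the one level can stand in for the other in this class, not how accurate either is. On this step 1.0 kcal/mol less 5.7 kcal/mol gives -4.7 kcal/mol, which is the value computed at ωB97M-V/def2-TZVP to the tenth.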